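`COC(=O)c1cccc(-[c:4]2[n:9][s:8][c:2](=O)[o:3]2)c1`

Two groups sit on the carbons of this five-membered ring: C2 carries an exocyclic carbonyl oxygen, and C4 carries a benzene ring, which holds a methyl ester group at its meta position. The reaction as drawn is `COC(=O)c1cccc(-[c:4]2[n:9][s:8][c:2](=O)[o:3]2)c1>>COC(=O)c1cccc([C:4]#[N+:9][S-:8])c1.O=[C:2]=[O:3]`. As drawn, from left to right, this step is a loss of carbon dioxide from a 1,3,4-oxathiazol-2-one to a nitrile sulfide.

The reactant, `COC(=O)c1cccc(-[c:4]2[n:9][s:8][c:2](=O)[o:3]2)c1`, has no formal charges as drawn. Around its ring, O3 links C2 to C4, N9 links C4 to S8, and S8 is joined to C2. The ring therefore holds two carbons and three heteroatoms, and neither N9, S8 nor O3 bears a substituent. One molecule gives two in this step, with no partner from outside, and no hydrogen atom changes its place. No bond of the benzene ring or of the ester group changes either; that whole aryl portion stays on C4 throughout.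

Two bonds break, and both belong to the ring: C4-O3 breaks, and S8-C2 breaks. These two cuts lie on either side of the pair C2 and O3, so that pair leaves with the carbonyl oxygen as `O=[C:2]=[O:3]`. In that small molecule C2-O3 rises to a double bond, and C2 bears two oxygens and nothing else. The other fragment is the open chain `COC(=O)c1cccc([C:4]#[N+:9][S-:8])c1`. There C4-N9 is drawn as a triple bond, N9 carries a formal positive charge, and S8, now terminal, carries a formal negative charge.

The geometries come from B3LYP-D3(BJ)/def2-SVP; the barriers, electronic energies in the gas phase, count from the reactant at its lowest located minimum. This step's barrier is 34.4 kcal/mol at B3LYP/def2-SVP and 34.3 kcal/mol at B3LYP-D3(BJ)/def2-SVP: it moves by -0.1 kcal/mol. Of its class 170 steps are computed alike: for them that move has a median of -0.2 kcal/mol, and eight of ten lie between -0.4 kcal/mol and -0.1 kcal/mol: this step lies at the upper edge of that span. The class's median move, -0.2 kcal/mol, is small: what counts on a next step of this class computed alike is the allowance: the barrier at B3LYP/def2-SVP with the median added came within 0.2 kcal/mol of the barrier at B3LYP-D3(BJ)/def2-SVP in eight of ten or more of these steps. For this step the sum is 34.2 kcal/mol and the barrier at B3LYP-D3(BJ)/def2-SVP 34.3 kcal/mol: 0.1 kcal/mol apart, within the allowance; without the median added the miss is 0.1 kcal/mol; this step is one of the 170 steps counted. On the same geometries the more reliable ωB97M-V/def2-TZVP gives this step a barrier of 42.0 kcal/mol.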